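Student: When `C[C:2](=[O:10])[CH:6]=[C:9]=[O:8]` meets `CC(C)[C:4]#[CH:3]`, how do I work out which ring comes out?

Tutor: Which atom takes the carbon that bears the isopropyl group, O10 or C9? Let us read the structures slowly, and that question will stay with us to the end.

Take the first molecule as a chain. O10, the acyl oxygen, is double-bonded to C2, and C2 carries the methyl group. C2 is joined by a single bond to C6. C6 is double-bonded to C9, the ketene carbon, and C9 is double-bonded to O8. The two ends of the chain are O10 and C9. In the second molecule, C4 carries the isopropyl group, C3 carries a hydrogen, and a triple bond joins them. Four chain atoms and two triple-bond carbons make a six-membered ring.

There are two ways to close that ring. The first puts the substituted carbon at the acyl oxygen: `C[C:2](=[O:10])[CH:6]=[C:9]=[O:8].CC(C)[C:4]#[CH:3]>>CC(C)[c:4]1[o:10][c:2](C)[cH:6][c:9](=[O:8])[cH:3]1`. On this path O10-C4 forms and C9-C3 forms. The second puts the substituted carbon at the ketene carbon: `C[C:2](=[O:10])[CH:6]=[C:9]=[O:8].CC(C)[C:4]#[CH:3]>>CC(C)[c:4]1[c:9](=[O:8])[cH:6][c:2](C)[o:10][cH:3]1`. On this path O10-C3 forms and C9-C4 forms. Both drawn products share the rest of the change: C2-C6 rises to a double bond, while O10-C2 and C6-C9 each drop to a single bond and C3-C4 drops from a triple to a double bond.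

What stays open? How do the two triple-bond carbons look at each saddle point? How high is each barrier? What sets the two transition states apart?

For what comes now, by bond order is meant the Wiberg bond order in the IAO basis, by charge the IAO charge, at B3LYP-D3(BJ)/def2-SVP. Following each path to its saddle point, the calculation finds that the transition state is early in both paths. Now look at the two triple-bond carbons, where the new bonds are being made. The optimised structure on the acyl oxygen side has C4 with a charge of 0.14 e at the transition state of the substituted carbon at acyl oxygen path and C3 with a charge of -0.27 e. On the ketene carbon side, the computed structure has C4 with a charge of -0.08 e at the transition state of the substituted carbon at ketene carbon path and C3 with a charge of -0.07 e.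

Now for the heights. Energies are given in electronic energy at ωB97M-V/def2-TZVP//B3LYP-D3(BJ)/def2-SVP in the gas phase, unless something else is named, and a barrier is counted from the separated molecules. Setting the two saddle points against that common zero, going from the substituted carbon at ketene carbon path to the substituted carbon at acyl oxygen path lowers the barrier in electronic energy above the separated molecules at ωB97M-V/def2-TZVP//B3LYP-D3(BJ)/def2-SVP in the gas phase by 4.4 kcal/mol, from 23.6 kcal/mol to 19.2 kcal/mol. The substituted carbon at acyl oxygen path is favoured over the substituted carbon at ketene carbon path, of the paths computed.

What sets the two transition states apart? Begin with what they share: the two paths are about the same in the mean share of their change in bond order that the two forming bonds have made and the charge on C9, all at the transition state. Next, ask how evenly each pair of new bonds is being made: the synchronicity at the transition state of the substituted carbon at acyl oxygen path, 0.50, is smaller than that at the transition state of the substituted carbon at ketene carbon path, 0.72. Within the uneven pair, at the transition state of the substituted carbon at acyl oxygen path, C9-C3 is further along than O10-C4. Then turn to the acyl oxygen, the atom that both paths bond to the triple-bond carbons: the charge on O10 at the transition state of the substituted carbon at ketene carbon path, -0.43 e, is more positive than that at the transition state of the substituted carbon at acyl oxygen path, -0.47 e.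

The two ring products can be set side by side as well: the reaction energy in electronic energy between the separate, relaxed molecules of the two sides at ωB97M-V/def2-TZVP//B3LYP-D3(BJ)/def2-SVP in the gas phase on the substituted carbon at acyl oxygen path, -59.1 kcal/mol, is lower than that on the substituted carbon at ketene carbon path, -56.8 kcal/mol. One more look at the barriers ends the answer to your question: the barrier in electronic energy above the separated molecules at B3LYP-D3(BJ)/def2-SVP in the gas phase on the substituted carbon at acyl oxygen path, 11.2 kcal/mol, is lower than that on the substituted carbon at ketene carbon path, 15.1 kcal/mol.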